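`C[C:8](=[O:4])[C:10](c1cccnc1)=[C:6]=[O:5].[CH:9]#[CH:2]>>C[c:8]1[o:4][cH:9][cH:2][c:6](=[O:5])[c:10]1-c1cccnc1`

`CCC[C:10](=[C:6]=[O:5])[C:8](C)=[O:4].[CH:9]#[CH:2]>>CCC[c:10]1[c:6](=[O:5])[cH:2][cH:9][o:4][c:8]1C`

The two reactions drawn here belong to one class: read from left to right, each is a [4+2] cycloaddition of an alpha-oxoketene with an alkyne to a 4H-pyran-4-one.

The 3-pyridyl member and the propyl member differ in one group: a 3-pyridyl group in the one stands where the other carries a propyl group. The rest of the two drawings is the same. Each alpha-oxoketene holds a ketene unit, with C10 doubly bonded to C6 and C6 doubly bonded to O5, and an acetyl group, whose carbonyl carbon C8 is joined to C10 and doubly bonded to O4. The partner in both reactions is the same alkyne, with C9 triply bonded to C2 and a hydrogen on each carbon. Two bonds form: O4-C9 and C6-C2. In the same step O4-C8 drops to a single bond, C10-C6 drops to a single bond and C8-C10 rises to a double bond, while C9-C2 is drawn as a double bond in the product. The changed group stands on C10. That atom forms no new bond; it is the neighbour of C6, which does, and of C8, which carries the methyl group. Each product holds a six-membered ring with one ring oxygen. Its atoms run O4, C9, C2, C6, C10, C8, and O5 is the carbonyl oxygen on C6.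

The two barriers have one kind of zero: the separated molecules; which barrier is the lower is said only for gaps over 1.0 kcal/mol; electronic energy and the gas phase hold for every barrier here; no structure is optimised anew for either level: the geometries are those of B3LYP-D3(BJ)/def2-SVP.

At M06-2X/def2-TZVP the barrier is 24.8 kcal/mol for the 3-pyridyl member and 26.2 kcal/mol for the propyl member; the gap is 1.4 kcal/mol, and the lower barrier is the 3-pyridyl member's.

The 3-pyridyl member comes to a barrier of 23.4 kcal/mol at ωB97M-V/def2-TZVP, the propyl member to one of 25.0 kcal/mol: the two lie 1.6 kcal/mol apart, and the 3-pyridyl member has the lower barrier.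

With the change of level the 3-pyridyl member's barrier moves by -1.4 kcal/mol and the propyl member's by -1.2 kcal/mol; the gap, the propyl member's barrier less the 3-pyridyl member's, goes from +1.4 kcal/mol to +1.6 kcal/mol: a move of 0.2 kcal/mol.

With 333 pairs of 229 reactions of this class counted, a single barrier moves by a median of 0.9 kcal/mol, the gap of a pair by a median of 0.3 kcal/mol, signs left aside; eight of ten gaps keep within 0.5 kcal/mol; 231 of the pairs have a gap that is called at M06-2X/def2-TZVP: at ωB97M-V/def2-TZVP the order is kept in 212 of these, turned round in none and too close to call in 19; this pair is one of those counted.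

When a further pair of the class is taken up, the gap at ωB97M-V/def2-TZVP is usually found within 0.5 kcal/mol of the gap at M06-2X/def2-TZVP; against a gap's 0.3 kcal/mol, a barrier's own median move is 0.9 kcal/mol: twice as much or more; none of these numbers says how accurate either level is.

For this pair the gap's move is 0.2 kcal/mol: within the 0.5 kcal/mol of eight in ten; the 3-pyridyl member has the lower barrier at M06-2X/def2-TZVP and at ωB97M-V/def2-TZVP alike: the order holds.

How often such an estimate holds was counted on some computed cases of the class; for further cases it may hold less often.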